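What sits on the reacting atoms? The reaction as drawn is `C[N+:1](C)([O-:2])[CH2:7]/[CH:4]=[CH:5]/C(F)(F)F>>C[N:1](C)[O:2][C@@H:5](C(F)(F)F)[CH:4]=[CH2:7]`. N1 carries a formal positive charge, two methyl groups, O2 with its formal negative charge, and the methylene carbon C7. C7 is joined to C4, C4 is double-bonded to C5, and C5 bears one hydrogen and the trifluoromethyl group. The path along the bonds from O2 to C5 runs through N1, C7 and C4.

Which bonds must change? C5-O2 forms and C7-N1 breaks. C4-C7 rises to a double bond, and C5-C4 drops to a single bond. The product as drawn, `[CH2:7]=[CH:4][C@@H:5]([O:2][N:1](C)C)C(F)(F)F`, has O2 on C5, which keeps its trifluoromethyl group, and C7 is now a terminal methylene carbon. The step drawn here, read from left to right, is a [2,3]-Meisenheimer rearrangement of an allylic amine oxide.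

Where does the geometry of the saddle point come from? The saddle point and the minima on both sides were optimised at B3LYP-D3(BJ)/def2-SVP, and three other levels are single points on those geometries. What does each of these levels do to the barrier, and what barrier stands at each? Unless the sentence names something else, read every energy as electronic energy at B3LYP-D3(BJ)/def2-SVP in the gas phase and every barrier as measured from the reactant at its lowest located minimum.

Take the shifts, one level at a time. The first single point puts a new basis set on the same functional, and set against B3LYP-D3(BJ)/def2-SVP, B3LYP-D3(BJ)/def2-TZVP//B3LYP-D3(BJ)/def2-SVP raises the barrier, counted from the reactant at its lowest located minimum, by 2.7 kcal/mol; both barriers are in electronic energy in the gas phase. The second keeps that basis set with another functional, and set against B3LYP-D3(BJ)/def2-SVP, ωB97M-V/def2-TZVP//B3LYP-D3(BJ)/def2-SVP raises the barrier, counted from the reactant at its lowest located minimum, by 10.5 kcal/mol; both barriers are in electronic energy in the gas phase. The third brings a third functional with a basis set of its own, and set against B3LYP-D3(BJ)/def2-SVP, M06-2X/6-311+G(d,p)//B3LYP-D3(BJ)/def2-SVP raises the barrier, counted from the reactant at its lowest located minimum, by 11.4 kcal/mol; both barriers are in electronic energy in the gas phase.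

How high, then, does the saddle point stand? The calculation starts from a 9.8 kcal/mol barrier in electronic energy above the reactant at its lowest located minimum at B3LYP-D3(BJ)/def2-SVP in the gas phase. The first single point gives a 12.5 kcal/mol barrier in electronic energy above the reactant at its lowest located minimum at B3LYP-D3(BJ)/def2-TZVP//B3LYP-D3(BJ)/def2-SVP in the gas phase. The second yields a 20.3 kcal/mol barrier in electronic energy above the reactant at its lowest located minimum at ωB97M-V/def2-TZVP//B3LYP-D3(BJ)/def2-SVP in the gas phase. The third yields a 21.2 kcal/mol barrier in electronic energy above the reactant at its lowest located minimum at M06-2X/6-311+G(d,p)//B3LYP-D3(BJ)/def2-SVP in the gas phase.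

What lies at the product end of the step? The geometry's own level comes with a reaction energy of -16.6 kcal/mol in electronic energy between the reactant and the product, each at its lowest located minimum at B3LYP-D3(BJ)/def2-SVP in the gas phase. The first single point supplies a reaction energy of -11.8 kcal/mol in electronic energy between the reactant and the product, each at its lowest located minimum at B3LYP-D3(BJ)/def2-TZVP//B3LYP-D3(BJ)/def2-SVP in the gas phase. The second supplies a reaction energy of -13.5 kcal/mol in electronic energy between the reactant and the product, each at its lowest located minimum at ωB97M-V/def2-TZVP//B3LYP-D3(BJ)/def2-SVP in the gas phase. The third supplies a reaction energy of -13.0 kcal/mol in electronic energy between the reactant and the product, each at its lowest located minimum at M06-2X/6-311+G(d,p)//B3LYP-D3(BJ)/def2-SVP in the gas phase.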